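Which groups sit next to the metal? Look at the step, a ruthenium hydride meeting an aryl ketone: `COc1ccc([C:1]([C@@H](C)Sc2ccc(C)cc2)=[O:7])cc1OC.[RuH:5]<-1<-2<-3<-4<-5<-6([N](S(=O)(=O)c7ccc(cc7)C)CC[NH2:6]1)<-[c]1([cH]6[c]5(C)[cH]4[c]2(C)[cH]31)C>>COc1ccc([C@@H:1]([C@@H](C)Sc2ccc(C)cc2)[OH:7])cc1OC.[Ru:5]<-1<-2<-3<-4<-56([N](CC[NH:6]6)S(=O)(=O)c6ccc(cc6)C)<-[cH]6[c]1(C)[cH]2[c]5([cH]3[c]46C)C`. In the starting complex Ru5 holds mesitylene and a tosylated ethylenediamine. Ru5 also holds H5, and N6 of the diamine holds H6a and H6b. The other nitrogen of that ligand carries the tosyl group, and an ethylene bridge links it to N6. The ketone joins C1 to O7, with a dimethoxyphenyl ring on C1 and, on its other side, a carbon bearing a methyl group and a tolylthio group.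

What does the step do? The step is a transfer of two hydrogens, one from ruthenium and one from nitrogen, to a carbonyl group. As drawn, C1-H5 and O7-H6a form while Ru5-H5 and N6-H6a break. Behind the geometries and energies stands a neural network potential, OrbMol v2. The two drawn molecules lie together as one complex at the start and at the end. The ketone ends as a secondary alcohol, and the ruthenium as an amido complex with H6b still on N6.

The forecaster saw the structures, the type of step, the method and a remark on the start, and no number. The forecaster judged that the electron-rich dimethoxyphenyl ring pushed density into the carbonyl, making C1 a weaker hydride acceptor than in a plain aryl ketone. It reasoned that the sulfur withdrew a little of that density but added bulk, and that the mesitylene ring brought some strain while making H5 more hydridic. It judged that the tosyl group helped the electron-poor metal product, in which the amido nitrogen donated into the vacant site. It expected a concerted, asynchronous transfer through a six-membered ring, with the hydride leading, the proton following, and O7 strongly hydrogen-bonded to H6a at the saddle point. It reasoned that the barrier from a hydrogen-bonded complex would be modest, even with the cost of lost conjugation between carbonyl and ring. It expected a step about thermoneutral, perhaps slightly uphill, as the unsaturated metal product was not especially stable but the alcohol could stay hydrogen-bonded to the amido nitrogen. It also judged that Ru5-H5 would stretch only modestly at the saddle point, with H5 still far from C1.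

What did the calculation find? The hydride still bridges metal and carbon at the transition state, nearer to carbon, while the proton is on the move. At the top of the barrier C1-H5 stands at 1.23 Å, and Ru5-H5 stands at 1.89 Å at the top of the barrier. O7-H6a reads 1.31 Å at the top of the barrier, and at the top of the barrier N6-H6a stands at 1.19 Å. O7-C1 is 1.33 Å at the top of the barrier, and Ru5-N6 stands at 2.08 Å at the top of the barrier. The angle Ru5-H5-C1 is 153° at the top of the barrier, and the angle N6-H6a-O7 measures 167° at the top of the barrier. Now follow the other hydrogen on N6. The contact H6b···O7 passes from 2.3 Å in the starting form to 3.0 Å at the top of the barrier and to 3.2 Å in the final form. Bond lengths at the start and the end are left out, as too few were checked. Where does the path lead? The path runs through to the alcohol, and it is less sure that no ion pair, with the hydride alone moved, lies on the way behind a saddle point of its own.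

Now the energies. OrbMol v2 approximates ωB97M-V/def2-TZVPD, and a small network trained at this level on like steps corrected its electronic energies. The electronic energies include no zero-point energy, while a hydrogen moves in this step. Gas-phase electronic energy is meant, counted from the starting form. This step has an activation barrier of 23.1 kcal/mol. The start is one located arrangement of the partners, in one conformer, which need not be the lowest. The second minimum sits 7.4 kcal/mol above the first, with a return barrier of 15.7 kcal/mol.

How did the forecast fare? The guess of 10.0 kcal/mol for the barrier was 13.1 kcal/mol too low, and on the end minus the start the forecaster offered 2.0 kcal/mol, which is 5.4 kcal/mol too low. The guess for C1-H5 at the saddle point, 1.50 Å, came out 0.27 Å too long, and the forecast of 1.74 Å for Ru5-H5 at the saddle point came out 0.15 Å too short.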